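How high is the barrier of the step below, and how does that number depend on the kind of energy quoted?

The step as drawn is `Cl[C:5]([CH:1]=[CH2:2])=[CH2:4].N#Cc1cccc([CH:7]=[O:9])c1>>N#Cc1cccc([C@@H:7]2[CH2:4][C:5](Cl)=[CH:1][CH2:2][O:9]2)c1`. Chlorine sits on C5, which also carries the methylene end C4 and is joined to C1; C1 bears one hydrogen and the second methylene end, C2. In the other molecule the aldehyde carbon C7 bears O9 and a benzene ring, and that ring has a cyano group meta to C7. Two bonds form, C4-C7 and C2-O9. The drawn product therefore holds a six-membered ring with one oxygen, and chlorine stays on C5. C4-C5, C1-C2 and C7-O9 each drop to a single bond, and C5-C1 rises to a double bond. At the transition state the reacting atoms form a ring of six atoms, and its shape is endo.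

The step drawn here, read from left to right, is a hetero-Diels-Alder reaction of a diene with a heterodienophile.

How high does that saddle point stand above the two separated molecules, and how far does its height shift from one kind of energy to the next? Unless something else is named, an energy here is an electronic energy at ωB97M-V/def2-TZVP on geometries from B3LYP-D3(BJ)/def2-SVP in the gas phase and a barrier is counted from the separated molecules. On that footing the calculation finds a barrier of 22.4 kcal/mol at ωB97M-V/def2-TZVP//B3LYP-D3(BJ)/def2-SVP in the gas phase, in electronic energy, above the separated molecules. The vibrations enter next, and the same saddle point carries a barrier of 24.2 kcal/mol at ωB97M-V/def2-TZVP//B3LYP-D3(BJ)/def2-SVP in the gas phase, in electronic energy with zero-point energy, above the separated molecules. Enthalpy comes next, with a barrier of 23.3 kcal/mol at ωB97M-V/def2-TZVP//B3LYP-D3(BJ)/def2-SVP in the gas phase, in enthalpy, above the separated molecules. Free energy then brings a barrier of 37.7 kcal/mol at ωB97M-V/def2-TZVP//B3LYP-D3(BJ)/def2-SVP in the gas phase, in free energy (harmonic, 1 atm), above the separated molecules.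

The treatment of low modes after Grimme places each vibration's entropy between that of a harmonic oscillator and that of a free rotor, closer to the rotor the softer the vibration, while zero-point energy and enthalpy stay harmonic. That treatment gives a barrier of 38.7 kcal/mol at ωB97M-V/def2-TZVP//B3LYP-D3(BJ)/def2-SVP in the gas phase, in free energy (low modes after Grimme, 1 atm), above the separated molecules.

The standard state is the remaining choice. Harmonic vibrations at the other standard state give a barrier of 35.8 kcal/mol at ωB97M-V/def2-TZVP//B3LYP-D3(BJ)/def2-SVP in the gas phase, in free energy (harmonic, 1 M), above the separated molecules. Low modes after Grimme at that standard state give a barrier of 36.8 kcal/mol at ωB97M-V/def2-TZVP//B3LYP-D3(BJ)/def2-SVP in the gas phase, in free energy (low modes after Grimme, 1 M), above the separated molecules.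

Where does the step lead? The step has a reaction energy of -21.4 kcal/mol at ωB97M-V/def2-TZVP//B3LYP-D3(BJ)/def2-SVP in the gas phase, in electronic energy, between the minima at the two ends of the path. The step shows a reaction energy of -18.0 kcal/mol at B3LYP-D3(BJ)/def2-SVP in the gas phase, in electronic energy, between the minima at the two ends of the path.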